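What do the drawn structures say by themselves? The small partner, `[CH-:2]=[NH2+:1]`, has a carbon C2 that bears a formal negative charge and one hydrogen, joined to a nitrogen N1 that bears a formal positive charge and two hydrogens. The other partner, `C[CH2:4][C:3](C)(C(N)=O)[OH:8]`, is built around the carbon C3. Four groups sit on C3: a methyl group, a primary amide group, the hydroxyl group made of O8 and H8, and an ethyl group whose methylene carbon is C4.

The products are `C[C:3](C(N)=O)=[O:8]` and `C[CH2:4][CH2:2][NH2:1]`. Comparing the two sides gives the list of changes. The bond C2-H8 forms and the bond C2-C4 forms, so C2 takes up both the hydroxyl hydrogen and the ethyl group. The bond H8-O8 breaks and the bond C4-C3 breaks. C3-O8 rises to a double bond, which leaves a ketone carbon beside the amide group. C2-N1 drops to a single bond, and the amine product carries a propyl chain. The atoms C2, H8, O8, C3 and C4 close a ring of five at the transition state, while N1 stands outside that ring.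

A list of bonds is no account of a path. Three things have to be known. Do the hydrogen and the ethyl group pass to C2 in one move, or one after the other? Where on the path does the transition state lie? How high is it?

Two conventions are needed for any answer. On energies, unless something else is named, an energy here is an electronic energy at B3LYP-D3(BJ)/def2-SVP in the gas phase, and a barrier is counted from the complex of the two partners. On the bonds, the bond orders are of Wiberg's kind, in the IAO basis and the charges are IAO charges.

The hydrogen H8 is held between O8 and C2, and the place to look is the pair of lengths on either side of it, set against the two bonds of C4. In the calculation, at 25% of the stretch of the path in which the bonds change the electronic energy at B3LYP-D3(BJ)/def2-SVP in the gas phase is 26.5 kcal/mol above the complex of the two partners, with C2-H8 at 1.22 Å (bond order 0.67), C2-C4 at 2.54 Å (0.05), H8-O8 at 1.48 Å (0.25), C4-C3 at 1.70 Å (0.86).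

What matters next is the ethyl carbon C4, which has to leave C3 and reach C2. Its two distances are the ones to read at a point beyond the summit. There, at 75% of that stretch the energy is 27.6 kcal/mol, with C2-H8 at 1.09 Å (bond order 0.89), C2-C4 at 2.15 Å (0.61), H8-O8 at 1.84 Å (0.05), C4-C3 at 2.33 Å (0.17).

Is there a sequence, then? For the hydrogen and the ethyl group arriving at the same carbon, along the path C2-H8 changes before C2-C4. For the two bonds on the side of the alcohol, along the path C4-C3 lags behind H8-O8. As for the two bonds of the hydrogen itself, along the path H8-O8 and C2-H8 change together.

Is there a resting place between these events? By the computed profile, the path has a single stage.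

Where is the summit? On the scale used for the two points, the transition state comes at 52% of the stretch of the path in which the bonds change.

How high is it? The path's own level yields a barrier of 38.0 kcal/mol in electronic energy above the complex of the two partners at B3LYP-D3(BJ)/def2-SVP in the gas phase. A sceptic asks for a second opinion on the same geometries, and it is a barrier of 44.5 kcal/mol in electronic energy above the complex of the two partners at ωB97M-V/def2-TZVP//B3LYP-D3(BJ)/def2-SVP in the gas phase.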